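A: The step is `O=[C:5]=[CH:1]/[CH:9]=[C:8](/c1cc(F)cc(F)c1)[CH:7]=[CH2:2]>>O=[C:5]1[CH2:2][CH:7]=[C:8](c2cc(F)cc(F)c2)[CH:9]=[CH:1]1`. One bond has to be made, C5-C2, and no bond has to be broken outright; everything else is a change of bond order along the carbon chain.

B: Name those changes one by one.

A: C1-C9 rises to a double bond, and C8-C7 rises to a double bond. C5-C1 drops to a single bond, C9-C8 drops to a single bond, and C7-C2 drops to a single bond.

B: What do the two ends of the chain look like in the reactant?

A: In `[CH2:2]=[CH:7]/[C:8](=[CH:9]\[CH:1]=[C:5]=O)c1cc(F)cc(F)c1` the chain runs C5, C1, C9, C8, C7, C2. C5 is the ketene carbon, double-bonded to the oxygen and to C1. C2 is the methylene end of the vinyl group on C8.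

B: And the aryl ring?

A: It stands on C8 and carries two fluorines. None of its bonds is among the changes.

B: What does the product look like?

A: `O=[C:5]1[CH:1]=[CH:9][C:8](c2cc(F)cc(F)c2)=[CH:7][CH2:2]1` is a six-membered ring made of C5, C2, C7, C8, C9 and C1, closed by the new bond C5-C2. C5 is now a ketone carbon with C1 and C2 as its neighbours. The ring holds two carbon-carbon double bonds, C7-C8 and C1-C9, with C9-C8 as the single bond between them.

B: Does any hydrogen move?

A: C2 has two hydrogens in both structures, and C1, C9 and C7 have one each, so no hydrogen moves.

B: And the count of double bonds?

A: The reactant has four and the product has three, with the carbon-oxygen double bond drawn in both.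

B: How high is the barrier to this closure?

A: Energies are electronic, at B3LYP-D3(BJ)/def2-SVP; the barrier is counted from the minimum at the reactant end of the path; each number in a solvent rests on single points at the gas-phase geometries and is set against the gas phase; 0.5 kcal/mol or less counts as about the same. In the calculation the closure of the ring has a barrier of 6.9 kcal/mol in the gas phase.

B: In acetonitrile the conductor-like model lowers the barrier by 0.5 kcal/mol and SMD lowers it by 0.8 kcal/mol: the first counts as about the same as in the gas phase.

A: In toluene the conductor-like model lowers the barrier by 0.3 kcal/mol and SMD lowers it by 0.5 kcal/mol: both count as about the same as in the gas phase.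

B: Between the two solvents in the conductor-like model the barrier differs by 0.2 kcal/mol, which counts as about the same.

A: By charge is meant the IAO charge. The labelled atoms are the chain carbons C5, C1, C9, C8, C7 and C2 as drawn, and at them C5-C2 forms, C1-C9 rises to a double bond, C8-C7 rises to a double bond, C5-C1 drops to a single bond, C9-C8 drops to a single bond, and C7-C2 drops to a single bond. At the transition state the labelled atoms bear 0.11 e less charge, signs aside, than at the reactant end of the path. Of every 100 steps computed alike whose labelled atoms bear over 0.10 e less charge, signs aside, at the transition state, acetonitrile in the conductor-like model lowers the barrier in 31, leaves it about the same in 35 and raises it in 34: this step is one of the 35 with about the same barrier; in SMD acetonitrile lowers this step's barrier.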